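The forecaster reasoned that this step is a shift of the aminomethyl carbon from one nitrogen of a three-atom unit to the other. The drawn structures give the frame: the reactant `C/[C:7](=[N:6]\N)[N:2](O)[CH2:5]N` holds C5 on N2, the nitrogen that carries the hydroxyl group, and the product `C/[C:7]([N:6](N)[CH2:5]N)=[N:2]/O` holds C5 on N6, the nitrogen that carries the amino group. C5-N2 breaks and C5-N6 forms. N2-C7 rises to a double bond, and C7-N6 drops to a single bond. The reacting atoms C5, N2, C7 and N6 form a ring of four atoms at the transition state.

The forecaster pictured C5 bridging the two nitrogens. It reasoned that a four-centre migration of a saturated carbon should be costly, since the overlap at the migrating carbon would be poor and the angles at C7 would be compressed. The forecaster argued that the amino group on C5 could ease the shift by donating its lone pair as both partial bonds lengthen. The forecaster held that the two nitrogens, each attached to a heteroatom, should be alike in basicity, so that the exchange would be close to thermoneutral. From this it expected C5 to be about equidistant from N2 and N6, with both distances beyond a normal single bond. The forecaster concluded that the transition state should be central. The barrier was expected to be high but not prohibitive.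

The geometry of the saddle point comes next. The calculation gives 2.44 Å for C5-N6 and 2.36 Å for C5-N2 at the transition state. For what follows, by bond order is meant the Wiberg bond order in the IAO basis, by charge the IAO charge, at B3LYP-D3(BJ)/def2-SVP on the data set's geometries. The calculation assigns the two partial bonds a bond order of 0.22 for C5-N6 at the transition state and a bond order of 0.27 for C5-N2. On how far each has come: C5-N6 has made 22% of its change in bond order, and C5-N2 has made 72% of its change in bond order. For the pair as a whole, the two forming and breaking bonds have made 47% of their change in bond order on average. The two bonds of the three-atom unit show a bond order of 1.40 for N2-C7 and a bond order of 1.48 for C7-N6. The charges come out as -0.04 e on C5, -0.27 e on N2 and -0.30 e on N6.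

The question of height remains, and here energies are given in electronic energy at B3LYP-D3/TZVP in the gas phase, unless something else is named, and a barrier is counted from the reactant as the data set optimised it on its own. The energies are the RGD1 data set's own, at B3LYP-D3/TZVP; the set assigned the saddle point to this reaction with a trained classifier and reports no path followed from it at a DFT level; bond orders and charges are ours, at B3LYP-D3(BJ)/def2-SVP on the data set's geometries. The calculation gives a 51.6 kcal/mol barrier in electronic energy at B3LYP-D3/TZVP in the gas phase (above the reactant as the data set optimised it on its own). Between the two sides it gives a reaction energy of -1.2 kcal/mol in electronic energy at B3LYP-D3/TZVP in the gas phase (between the molecules of the two sides, each as the data set optimised it on its own). For the back reaction it gives a reverse barrier of 52.8 kcal/mol in electronic energy at B3LYP-D3/TZVP in the gas phase (above the product as the data set optimised it on its own).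

The verdicts go guess by guess. On the forming bond: the blind forecast of 2.05 Å for C5-N6 at the transition state came out 0.39 Å too short. On the breaking bond: the forecast of 2.05 Å for C5-N2 came out 0.31 Å too short. On the position of the saddle point: the blind forecast that the transition state would be central holds: this is a central transition state. On the height: the blind forecast of 38.0 kcal/mol for the barrier in electronic energy at B3LYP-D3/TZVP in the gas phase (above the reactant as the data set optimised it on its own) came out 13.6 kcal/mol too low.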